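The ring of atoms in which the bonds change is where I start, and the drawing tells me where its members come from: `C[C:7](C)=[S+:8][O-:1].c1cncc([C:6]#[CH:3])c1>>C[C:7]1(C)[S:8][O:1][CH:3]=[C:6]1c1cccnc1`. At the saddle point the reacting atoms form a ring of five atoms: C7, S8 and O1 from the one molecule, C6 and C3 from the other. The step drawn here, read from left to right, is a 1,3-dipolar cycloaddition of a sulfine (a thiocarbonyl oxide) to an alkyne.

On the left, C7 carries two methyl groups and is double-bonded to S8, which bears a positive charge, and S8 is bonded to O1, which bears a negative charge. The partner `[CH:3]#[C:6]c1cccnc1` is a pyridine ring with a carbon-carbon triple bond on it: C6 is the alkyne carbon joined to the ring, and C3 is the end carbon with its hydrogen. Reading across the arrow, two bonds form: C7-C6 and O1-C3. C7-S8 drops to a single bond, and C6-C3 ends up as a double bond with the pyridine ring still on C6. In the product, C7, S8, O1, C3 and C6 make a five-membered ring, and C7 keeps both methyl groups.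

The saddle point and the minima on both sides were optimised at B3LYP-D3(BJ)/def2-SVP, and every other level that appears below is a single point on those structures. How high does the barrier come out for this step? How much does that number differ from level to level? And what is the reaction energy at each of them? Unless something else is named, an energy here is an electronic energy at B3LYP-D3(BJ)/def2-SVP in the gas phase, and a barrier is counted from the separated molecules.

The shifts come first, one level at a time, with the structures left as they are. Going from B3LYP-D3(BJ)/def2-SVP to M06-2X/6-311+G(d,p)//B3LYP-D3(BJ)/def2-SVP, in electronic energy in the gas phase, raises the barrier, counted from the separated molecules, by 5.4 kcal/mol. The second single point uses those same structures. Going from B3LYP-D3(BJ)/def2-SVP to PBE0-D3(BJ)/def2-TZVP//B3LYP-D3(BJ)/def2-SVP, in electronic energy in the gas phase, raises the barrier, counted from the separated molecules, by 7.5 kcal/mol. Then the third, with the same saddle point and the same minima underneath it. Going from B3LYP-D3(BJ)/def2-SVP to ωB97X-D/def2-TZVP//B3LYP-D3(BJ)/def2-SVP, in electronic energy in the gas phase, raises the barrier, counted from the separated molecules, by 13.9 kcal/mol.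

A shift is a difference, and someone reading a paper for a synthesis also wants the barrier itself, the figure that gets quoted beside the name of a level. On the geometries optimised at B3LYP-D3(BJ)/def2-SVP, the saddle point's and those of the minima on both sides, the barrier in electronic energy above the separated molecules in the gas phase comes to 12.2 kcal/mol at B3LYP-D3(BJ)/def2-SVP, 17.6 kcal/mol at M06-2X/6-311+G(d,p), 19.7 kcal/mol at PBE0-D3(BJ)/def2-TZVP and 26.1 kcal/mol at ωB97X-D/def2-TZVP.

Now the other end of the step: the product against the two starting molecules, in the same order of levels. The calculation arrives at a -56.6 kcal/mol reaction energy in electronic energy between the separate, relaxed molecules of the two sides at B3LYP-D3(BJ)/def2-SVP in the gas phase. Next stands a -55.1 kcal/mol reaction energy in electronic energy between the separate, relaxed molecules of the two sides at M06-2X/6-311+G(d,p)//B3LYP-D3(BJ)/def2-SVP in the gas phase. Then comes a -46.7 kcal/mol reaction energy in electronic energy between the separate, relaxed molecules of the two sides at PBE0-D3(BJ)/def2-TZVP//B3LYP-D3(BJ)/def2-SVP in the gas phase. The series closes with a -43.5 kcal/mol reaction energy in electronic energy between the separate, relaxed molecules of the two sides at ωB97X-D/def2-TZVP//B3LYP-D3(BJ)/def2-SVP in the gas phase.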